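Exam question: follow the step `[CH2:2]=[CH:8][O-:10].F[C:6]1=[CH:9]CCC[C:1]1=[O:4]>>F[C:6]1=[C:1]([O-:4])CCC[C@H:9]1[CH2:2][CH:8]=[O:10]` along its path, from the reactant end to the product end, and give its barrier.

The bond to be made is C2-C9; no bond is drawn as breaking. In the same step the drawing shifts double bonds: C2-C8 drops to a single bond, C8-O10 rises to a double bond, C9-C6 drops to a single bond, C6-C1 rises to a double bond, and C1-O4 drops to a single bond. The partners can be read off the drawing. In `[CH2:2]=[CH:8][O-:10]` the formal negative charge stands on O10, and C2 is the methylene end of the double bond C2-C8. The second partner, `[O:4]=[C:1]1CCC[CH:9]=[C:6]1F`, is a six-membered ring. It holds the ketone carbon C1, with O4 on it; C6, next to C1, bears the fluorine and is joined by a double bond to C9, which bears one hydrogen. The other three ring atoms are methylene groups. In `F[C:6]1=[C:1]([O-:4])CCC[C@H:9]1[CH2:2][CH:8]=[O:10]` the formal negative charge stands on O4, and C9 carries the side chain that ends in the carbon-oxygen double bond C8-O10.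

The step drawn here, read from left to right, is a Michael addition of an enolate or phenolate through carbon.

Open are the place of the transition state on the path, the height of the barrier and the state of C2-C9 on the way. What follows is electronic energy at B3LYP-D3(BJ)/ma-def2-SVP (with p functions on hydrogen) in a conductor-like polarizable continuum model of dimethyl sulfoxide wherever nothing else is named, with each barrier counted from the complex of the two partners; the geometries were optimised in that medium too. Charges are IAO charges and bond orders are Wiberg bond orders in the IAO basis.

The computed path is followed through the atoms C2 and C9: 4% into the stretch of the path in which the bonds change, the electronic energy at B3LYP-D3(BJ)/ma-def2-SVP (with p functions on hydrogen) in a conductor-like polarizable continuum model of dimethyl sulfoxide stands at 1.8 kcal/mol above the complex of the two partners; C2-C9 is 2.85 Å long (bond order 0.06).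

Where does the transition state lie? The transition state lies at 53% of the stretch of the path in which the bonds change. Judged by how far the bond changes have come, the transition state is early. The path runs in one stage.

How high is the barrier? In the calculation the climb comes out as a barrier of 6.4 kcal/mol in electronic energy above the complex of the two partners at B3LYP-D3(BJ)/ma-def2-SVP (with p functions on hydrogen) in a conductor-like polarizable continuum model of dimethyl sulfoxide. Right beside it stands a barrier of 13.0 kcal/mol in electronic energy above the complex of the two partners at ωB97M-V/def2-TZVP//B3LYP-D3(BJ)/ma-def2-SVP (with p functions on hydrogen) in a conductor-like polarizable continuum model of dimethyl sulfoxide.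

Where along the path is the new bond halfway through its change? C2-C9 is half changed at 62% of the stretch of the path in which the bonds change.

Now C2-C9 once more, at the close of the stretch: 98% into the stretch of the path in which the bonds change, the electronic energy at B3LYP-D3(BJ)/ma-def2-SVP (with p functions on hydrogen) in a conductor-like polarizable continuum model of dimethyl sulfoxide stands at 6.3 kcal/mol below the complex of the two partners; C2-C9 is 1.62 Å long (bond order 0.91). At 98% of that stretch the path is not yet at its end: the energy there lies 6.1 kcal/mol above the minimum at the product end of the path. The calculation gives a reaction energy of -12.4 kcal/mol in electronic energy between the minima at the two ends of the path at B3LYP-D3(BJ)/ma-def2-SVP (with p functions on hydrogen) in a conductor-like polarizable continuum model of dimethyl sulfoxide.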